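Let us put the step on the board: `c1cnc[c:8](c1-c1cnc(N)nc1C1CC1)[CH:2]=[CH2:4].[C:9](C)(C)C>>c1(N)nc(c(-c2ccnc[c:8]2[CH:2][CH2:4][C:9](C)(C)C)cn1)C1CC1`. The forecaster thought of a trade on seeing these structures: a pi bond given up for a stronger sigma bond, with a new radical that should spread into the ring. The step should then be clearly exothermic, and the transition state should come early with a long forming bond.

What about the barrier? The forecaster judged the tert-butyl radical strongly nucleophilic, with three electron-releasing methyl groups and a high-lying singly occupied orbital. It reasoned that the electron-poor pyridine ring lowers the acceptor orbital of the vinyl group. Polar charge transfer from the radical to the alkene should help further. Attack at the terminal carbon was thought to keep the cost modest. The neighbouring pyrimidinyl ring might twist the vinyl group away from the plane of the pyridine ring, and that would trim the conjugation at the transition state. The forecaster pictured the two partners bound to each other by dispersion, and it expected the transition state to lie close to the separated partners. The barrier should then come mainly from the depth of that binding.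

Now the structures as drawn. In kind, the step is an attack of a carbon radical on the methylene carbon of a vinyl arene. In the reactant the vinyl group stands on C8 of the pyridine ring, with C2 bonded to C8 and C4 at the methylene end. C4-C9 forms as a new bond, and C4-C2 turns into a single bond. In the product the unpaired electron stands on C2.

Let us turn to the calculation. The energies and coordinates come from a neural network potential, OrbMol v2. The scale is gas-phase electronic energy, from the complex of the two partners.

How high is the climb? Here it comes out as a barrier of 3.9 kcal/mol. The blind guess of 6.0 kcal/mol for the barrier proved 2.1 kcal/mol too high. Next comes a reaction energy of -29.9 kcal/mol, from start to end of the path. One arrangement and conformer of the partners was followed, and a lower one is not ruled out.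

Now the geometry. We read the vinyl bond in three pictures: C4-C2 at 1.33 Å at the reactant end, C4-C2 at 1.35 Å in the transition state and C4-C2 at 1.49 Å at the product end of the path. The bond to the ring gives C2-C8 of length 1.48 Å in the path's first minimum, C2-C8 at 1.46 Å in the transition structure and C2-C8 at 1.41 Å at the product end. That leaves the new bond, with C4-C9 measuring 1.55 Å at the path's end. The saddle point shows C4-C9 at 2.32 Å in the transition structure. The guess of 2.32 Å for C4-C9 came out right to the printed digit. The potential aims to copy ωB97M-V in def2-TZVPD.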